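The reaction as drawn, with its reacting atoms labelled, is `C[C:7](Cl)=[C:6]=O.CC(C)[CH:1]=[C:9]=O>>CC(C)[C@@H:1]1[C:6](=O)[C@@:7](C)(Cl)[C:9]1=O`. As drawn, from left to right, this step is a [2+2] cycloaddition of two ketenes to a cyclobutane-1,3-dione. The chlorine-bearing ketene has a methyl group and a chlorine atom on C7, which is doubly bonded to C6, and C6 carries the doubly bonded oxygen. The other ketene has an isopropyl group and a hydrogen atom on C1, which is doubly bonded to C9, and C9 carries the doubly bonded oxygen. The new bond C7-C9 joins the chlorine-bearing carbon to the oxygen-bearing carbon of the other ketene. The new bond C6-C1 joins the oxygen-bearing carbon of the chlorine-bearing ketene to the carbon that carries the isopropyl group. C7-C6 drops to a single bond, and C1-C9 drops to a single bond. The product is a four-membered carbocycle in which C6 and C9 are ketone carbons and C1 and C7 are stereocentres. The barriers told here are electronic energies, all at B3LYP-D3(BJ)/def2-SVP; the structures are the gas-phase ones throughout, and a solvent model is laid on them in single-point calculations; the zero of every barrier is the separated molecules. The barrier of this step is 14.1 kcal/mol in the gas phase, 10.9 kcal/mol in a conductor-like polarizable continuum model of acetonitrile, a shift of -3.2 kcal/mol with the change of medium. Looking at all 45 counted steps of this class, the same change of medium shifts the barrier by -4.7 kcal/mol in the median, and by -6.5 kcal/mol to -3.3 kcal/mol in eight of ten; this step is one of the counted; it lies above that span. Where a further step of this class comes in, take 4.7 kcal/mol off its barrier in the gas phase to estimate the one in the conductor-like model of acetonitrile, plus or minus 1.8 kcal/mol, the span's greatest distance from the median; the margin is on the shift alone, not on how true the continuum model is. Taking this step as the case, 14.1 kcal/mol less 4.7 kcal/mol is 9.4 kcal/mol, while the conductor-like model of acetonitrile gives 10.9 kcal/mol, a distance of 1.5 kcal/mol, inside the margin; had nothing been taken off, 3.2 kcal/mol would lie between the two; a step past the span's end nearer the median may still be inside the margin, which goes by the longer side.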